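Which bonds change in `C/[N:1]=[C:7](\c1ccc(C(=O)C(F)(F)F)cc1)[N:9]=[N+:4]=[N-:8]>>C[n:1]1[c:7](-c2ccc(C(=O)C(F)(F)F)cc2)[n:9][n:4][n:8]1`, what barrier does this step have, and where does it stand in its class?

As drawn, from left to right, this step is an azide-tetrazole ring closure.

N1-N8 is the one bond that has to be made, and no drawn bond has to be broken outright; the other changes are changes of bond order. In the reactant, N1 carries a methyl group and is joined by a double bond to C7. C7 also carries a benzene ring, which has a trifluoroacetyl group para to C7, and an azide chain attached through N9. That chain runs N9, N4, N8, with a formal positive charge on the central N4 and a formal negative charge on the terminal N8. As drawn, the methyl group on N1 and the azide chain on C7 stand trans across the double bond. N1 and N9 are both bonded to C7, and N8 stands two bonds from N9.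

The new bond N1-N8 closes a five-membered ring of N1, C7, N9, N4 and N8, four nitrogens and one carbon, and the product is a tetrazole with no formal charges. N1 now bears the methyl group, C7 and N8, and N8 bears N1 and N4. With the ring written in alternating bonds, N1-C7 and N9-N4 drop to single bonds and C7-N9 rises to a double bond.

The geometries come from B3LYP-D3(BJ)/def2-SVP; the barriers, electronic energies in the gas phase, count from the reactant at its lowest located minimum. -2.9 kcal/mol: by so much this step's barrier moves from M06-2X/def2-TZVP, 16.9 kcal/mol, to ωB97M-V/def2-TZVP, 14.0 kcal/mol. In its class the 430 steps computed alike have a median move of -3.4 kcal/mol; eight of ten moves range from -3.6 kcal/mol to -2.9 kcal/mol: this step lies at the upper edge of that span. Take the barrier at M06-2X/def2-TZVP of a next step computed alike and add the median of its class; the barrier at ωB97M-V/def2-TZVP should lie within 0.5 kcal/mol of that: the sum lay that near in eight of ten or more of the steps counted. This step's own barriers, 16.9 kcal/mol at M06-2X/def2-TZVP and 14.0 kcal/mol at ωB97M-V/def2-TZVP, differ by 2.9 kcal/mol; the median puts the sum at 13.5 kcal/mol, a distance of 0.5 kcal/mol: within the allowance. This step belongs to the 430 steps counted.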